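What happens when these two molecules meet, which bonds change, and how high is the barrier?

Take it slowly, and start with the drawing, reading the groups off it before anything else: `C[C:2]#[N+:9][O-:8].O=[N+]([O-])/[CH:7]=[CH:3]/C(F)(F)F>>C[C:2]1=[N:9][O:8][C@H:7]([N+](=O)[O-])[C@H:3]1C(F)(F)F`. In the left-hand molecule a methyl group sits on C2, and C2 is joined by a triple bond to N9. N9 bears a formal plus charge and is bonded to O8, which bears a formal minus charge. So these three atoms make a chain, with the methyl group at its carbon end and a charged oxygen at the other end. In the right-hand molecule C7 and C3 are joined by a double bond, and each of them bears one hydrogen. The nitro group sits on C7, and the trifluoromethyl group sits on C3.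

Now look across the arrow. The product holds a ring of five atoms: going round, C2, N9, O8, C7 and C3, and C3 is bonded back to C2. The methyl group is still on C2, the nitro group is still on C7 and the trifluoromethyl group is still on C3. C7 and C3 each keep their hydrogen. Every atom on the left of the arrow is present in the product, and nothing leaves.

So the carbon end of the chain has met the carbon bearing the trifluoromethyl group, and the oxygen end has met the carbon bearing the nitro group. C2-C3 forms, and O8-C7 forms. Two new bonds arise in this one step. C2-N9 drops to a double bond, and C3-C7 drops to a single bond. The formal plus on N9 and the formal minus on O8 are gone from the drawn product. At the saddle point that separates the two sides, the reacting atoms form a ring of five atoms.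

And how high is that saddle point?

Each number in a solvent rests on single points at the gas-phase geometries, in electronic energy at B3LYP-D3(BJ)/def2-SVP, and is set against the gas phase; the barrier is counted from the complex of the two partners; up to 0.5 kcal/mol counts as about the same.

In the calculation this step has a barrier of 11.5 kcal/mol in the gas phase.

With the conductor-like model, acetonitrile raises the barrier by 0.5 kcal/mol; toluene raises it by 0.3 kcal/mol: both count as about the same as in the gas phase.

With SMD, acetonitrile raises the barrier by 0.6 kcal/mol; toluene raises it by 0.7 kcal/mol.

Which of the two continuum models is used, the conductor-like one or SMD, moves the barrier by no more than 0.5 kcal/mol for either solvent.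

The charges are IAO charges.

The labelled atoms are C2, the carbon bearing the methyl group, N9 and O8 of the same chain, C7, the carbon bearing the nitro group, and C3, the carbon bearing the trifluoromethyl group; at them C2-C3 and O8-C7 form, C2-N9 drops to a double bond, C3-C7 drops to a single bond, and N9-O8 is drawn single on both sides of the arrow.

At the transition state the labelled atoms bear about as much charge, signs aside, as at the reactant end of the path.

In every 100 steps computed alike whose labelled atoms bear about as much charge, signs aside, at the transition state, acetonitrile in the conductor-like model lowers the barrier in 48, raises it in 17 and leaves it about the same in 35: this step belongs to the 35 with about the same barrier; in SMD acetonitrile raises this step's barrier.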